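How does this thiol add to the carbonyl oxide, and how hard is the step?

Good question; let us begin with the drawing and take it in order: `C[C:8](C)=[O+:2][O-:4].CC[SH:9]>>CC[S:9][C:8](C)(C)[O:2][OH:4]`. C8 carries two methyl groups and a double bond to O2. O2 bears the formal positive charge and is joined to O4, which bears the formal negative charge. On the other molecule, S9 carries an ethyl group and H9. Partner A is `C[C:8](C)=[O+:2][O-:4]`, which bears O2, O4 and C8, and partner B is `CC[SH:9]`, which bears H9 and S9. As drawn, from left to right, this step is an addition of the S-H bond of a single thiol molecule across a carbonyl oxide, computed in the gas phase.

Compare the two sides atom by atom. C8-S9 forms, O4-H9 forms and S9-H9 breaks, while C8-O2 drops to a single bond. In the product C8 holds its two methyl groups, S9 and O2, and the chain runs on from O2 to O4, which now holds the former H9. That leaves three questions. Does all this happen in a single event? How far has each bond come at the saddle point? What does the step cost, and where does it end?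

Take the geometry. The saddle point shows lengths of 2.64 Å for C8-S9 and 1.53 Å for O4-H9 and 1.47 Å for S9-H9 at the transition state. For comparison, the thiol brings S9-H9 at 1.37 Å at the reactant end of the path. The new bonds settle at C8-S9 at 1.87 Å at the product end of the path and O4-H9 at 0.98 Å.

To follow each bond's progress, note that by bond order is meant the Wiberg bond order in the IAO basis, by charge the IAO charge, at B3LYP-D3(BJ)/def2-SVP. The saddle point has a C8-S9 bond order of 0.26 at the transition state, an O4-H9 bond order of 0.23 and an S9-H9 bond order of 0.73. Inside partner A there stands a C8-O2 bond order of 1.38. Set against the whole change, on average the three forming and breaking bonds stand at 24% of their change in bond order, and the saddle point is early. And the single event? Along the path the bonds change in one stage. For the hydrogen passing from S9 to O4, along the path O4-H9 and S9-H9 change together, and at the transition state, O4-H9 and S9-H9 are about equally far along.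

Which partner gives electrons here? Partner B has given up 0.03 e of charge at the transition state, and partner A has taken up 0.03 e of charge at the transition state. Turning to the frontier orbitals, the gap from the HOMO of partner B to the LUMO of partner A at B3LYP-D3(BJ)/def2-SVP, 4.7 eV, is smaller than the gap from the HOMO of partner A to the LUMO of partner B at B3LYP-D3(BJ)/def2-SVP, 6.8 eV.

Now for energies. Unless the sentence names something else, read every energy as electronic energy at ωB97M-V/def2-TZVP on geometries from B3LYP-D3(BJ)/def2-SVP in the gas phase and every barrier as measured from the separated molecules. What does it cost to bend each partner into shape? The electronic distortion energy of partner A at B3LYP-D3(BJ)/def2-SVP in the gas phase, 10.2 kcal/mol, is larger than that of partner B, 3.7 kcal/mol. Against that cost stands an electronic interaction energy of -22.3 kcal/mol between the two distorted partners at the transition state at B3LYP-D3(BJ)/def2-SVP in the gas phase.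

Where does the saddle point lie? The calculation gives a barrier of -2.7 kcal/mol above the separated molecules, in electronic energy at ωB97M-V/def2-TZVP//B3LYP-D3(BJ)/def2-SVP in the gas phase. Beside it stands a barrier of 5.7 kcal/mol above the complex of the two partners, in electronic energy at ωB97M-V/def2-TZVP//B3LYP-D3(BJ)/def2-SVP in the gas phase. The minus sign means that the saddle point lies below the separated molecules, which first bind to a complex 8.4 kcal/mol below them.

And where does the step end? It closes with a reaction energy that comes to -42.4 kcal/mol between the separate, relaxed molecules of the two sides, in electronic energy at ωB97M-V/def2-TZVP//B3LYP-D3(BJ)/def2-SVP in the gas phase.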